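`[CH:8]#[N+:6][CH2-:7].C/[CH:5]=[CH:3]/C`

What happens to this ring-forming step when the methyl group on C5 is exchanged for a methylsulfonyl group?

Begin with the drawings. The molecule `[CH:8]#[N+:6][CH2-:7]` has N6 in the middle, with C8 at one end and C7 at the other. The alkene partner carries C5 and C3 on its double bond. In the methyl member it is `C/[CH:5]=[CH:3]/C`, with a methyl group on C5. In the methylsulfonyl member it is `CS(=O)(=O)/[CH:5]=[CH:3]/C`, with the methylsulfonyl group joined to C5 through sulfur. C3 bears a methyl group in both.

The varied group stands directly on a reacting atom. C8-C5 forms at that carbon. C7-C3 forms at its neighbour, C5-C3 drops to a single bond, and C8-N6 drops from a triple to a double bond. The ring in the product runs through C5, C8, N6, C7 and C3.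

That leaves three open questions. How high is the barrier with each group? Do the two new bonds keep pace with each other in both members? Where on the reacting carbons does charge sit?

Take the barrier now. Energies are given in electronic energy at ωB97M-V/def2-TZVP//B3LYP-D3(BJ)/def2-SVP in the gas phase, unless something else is named, and a barrier is counted from the separated molecules. In the calculation, going from the methyl member to the methylsulfonyl member lowers the barrier in electronic energy above the separated molecules at ωB97M-V/def2-TZVP//B3LYP-D3(BJ)/def2-SVP in the gas phase by 8.7 kcal/mol, from 10.5 kcal/mol to 1.8 kcal/mol.

Next come the two transition states. The charges are IAO charges and the bond orders are of Wiberg's kind, in the IAO basis, at B3LYP-D3(BJ)/def2-SVP. The transition state is early in both members. The group stands on C5, and the bond to look at is C8-C5, beside C7-C3. The calculation finds that C7-C3 and C8-C5 are about equally far along at the transition state of the methyl member, and it assigns a synchronicity of 0.99 at the transition state of the methyl member. Set side by side, the synchronicity at the transition state of the methylsulfonyl member, 0.90, is smaller than that at the transition state of the methyl member, 0.99. Across the pair, the two members are about the same in the mean share of their change in bond order that the two forming bonds have made and the charge on C7, all at the transition state.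

What about the charges? Look at C5, the carbon that carries the group: the charge on C5 at the transition state of the methylsulfonyl member, -0.41 e, is more negative than that at the transition state of the methyl member, -0.13 e. At the other end of C8-C5, the charge on C8 at the transition state of the methylsulfonyl member, -0.08 e, is more positive than that at the transition state of the methyl member, -0.12 e. At the neighbour of C5, the charge on C3 at the transition state of the methylsulfonyl member, -0.13 e, is more positive than that at the transition state of the methyl member, -0.16 e.

And where does the step end? The reaction energy in electronic energy between the separate, relaxed molecules of the two sides at ωB97M-V/def2-TZVP//B3LYP-D3(BJ)/def2-SVP in the gas phase for the methyl member, -74.9 kcal/mol, and that for the methylsulfonyl member, -75.8 kcal/mol, are about the same.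

Back at the barriers, the barrier in electronic energy above the separated molecules at B3LYP-D3(BJ)/def2-SVP in the gas phase for the methylsulfonyl member, -3.0 kcal/mol, is lower than that for the methyl member, 7.9 kcal/mol.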